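`C/[CH:9]=[N+:4]1\CCC(=O)[N-:7]1.C/[CH:6]=[N:1]/C`

Two bonds have to be made here, C9-N1 and N7-C6, and the drawn reaction shows both of them: `C/[CH:9]=[N+:4]1\CCC(=O)[N-:7]1.C/[CH:6]=[N:1]/C>>C[C@H:9]1[N:4]2CCC(=O)[N:7]2[C@H:6](C)[N:1]1C`. As drawn, from left to right, this step is a 1,3-dipolar cycloaddition of an azomethine imine to an imine. What about bonds broken? The drawing shows none broken outright: C9-N4 drops to a single bond, and N1-C6 drops to a single bond.

Read the left side with me. In `C/[CH:9]=[N+:4]1\CCC(=O)[N-:7]1` you see a ring of five atoms, with N4 positive and N7 negative, and C9, bearing a methyl group, doubly bonded to N4 outside the ring. In the imine `C/[CH:6]=[N:1]/C`, C6 is doubly bonded to N1. C9 takes N1, and N7 takes C6. The product `C[C@@H]1N(C)[C@@H](C)N2C(=O)CCN12` holds two fused five-membered rings, and both formal charges are gone. The saddle point between these ends has the exo shape.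

Now, what do you mean when you say "the barrier" of this step? From which starting point do you count it? At which level? In which medium? Let us fix our ground. The setting, unless another is named: electronic energy, ωB97M-V/def2-TZVP//B3LYP-D3(BJ)/def2-SVP, the gas phase, with a barrier measured from the separated molecules.

How high is the pass, then? The calculation finds a barrier that comes to 5.2 kcal/mol above the separated molecules, in electronic energy at ωB97M-V/def2-TZVP//B3LYP-D3(BJ)/def2-SVP in the gas phase. Now move your zero to the complex that the two partners form. From that starting point you meet a barrier that comes to 13.6 kcal/mol above the complex of the two partners, in electronic energy at ωB97M-V/def2-TZVP//B3LYP-D3(BJ)/def2-SVP in the gas phase. How far apart do the two zeros lie? Counted from the complex of the two partners the barrier in electronic energy at B3LYP-D3(BJ)/def2-SVP in the gas phase is 9.6 kcal/mol higher than counted from the separated molecules. One caution: in a basis of this size each partner borrows the other's basis functions once the two are close, which lowers the complex and the transition state by a few kcal/mol against the separated molecules (basis-set superposition).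

Next, hold every geometry still and change only the method applied to it. What do you get? The barrier in electronic energy above the separated molecules in the gas phase, always with the saddle point and the minima on both sides as optimised at B3LYP-D3(BJ)/def2-SVP, comes to 2.0 kcal/mol at B3LYP-D3(BJ)/def2-SVP, 2.8 kcal/mol at M06-2X/6-31G(d), 4.7 kcal/mol at PBE0-D3(BJ)/def2-TZVP, 4.8 kcal/mol at ωB97X-D/6-311+G(d,p) and 5.2 kcal/mol at ωB97M-V/def2-TZVP. Set each one against the level that made the geometries. From B3LYP-D3(BJ)/def2-SVP to M06-2X/6-31G(d)//B3LYP-D3(BJ)/def2-SVP the barrier, counted from the separated molecules, moves by 0.8 kcal/mol: the two values count as about the same; both barriers are in electronic energy in the gas phase. Then, from B3LYP-D3(BJ)/def2-SVP to PBE0-D3(BJ)/def2-TZVP//B3LYP-D3(BJ)/def2-SVP the barrier, counted from the separated molecules, rises by 2.7 kcal/mol; both barriers are in electronic energy in the gas phase. And from B3LYP-D3(BJ)/def2-SVP to ωB97X-D/6-311+G(d,p)//B3LYP-D3(BJ)/def2-SVP the barrier, counted from the separated molecules, rises by 2.8 kcal/mol; both barriers are in electronic energy in the gas phase.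

Last, put a continuum around the molecules. What does it do to the count? Going from the gas phase to a conductor-like polarizable continuum model of acetonitrile at B3LYP-D3(BJ)/def2-SVP, in electronic energy, raises the barrier, counted from the separated molecules, by 6.0 kcal/mol. With the other model, going from the gas phase to the SMD (solvation model based on density) continuum model of acetonitrile at B3LYP-D3(BJ)/def2-SVP, in electronic energy, raises the barrier, counted from the separated molecules, by 5.6 kcal/mol. Now a second solvent. Going from the gas phase to a conductor-like polarizable continuum model of toluene at B3LYP-D3(BJ)/def2-SVP, in electronic energy, raises the barrier, counted from the separated molecules, by 3.1 kcal/mol. Likewise, going from the gas phase to the SMD (solvation model based on density) continuum model of toluene at B3LYP-D3(BJ)/def2-SVP, in electronic energy, raises the barrier, counted from the separated molecules, by 2.7 kcal/mol.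

Where does the step lead?
The step has a reaction energy that comes to -19.6 kcal/mol between the minima at the two ends of the path, in electronic energy at B3LYP-D3(BJ)/def2-SVP in the gas phase. It has a reaction energy that comes to -23.9 kcal/mol between the minima at the two ends of the path, in electronic energy at ωB97M-V/def2-TZVP//B3LYP-D3(BJ)/def2-SVP in the gas phase.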